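Look at this reaction with me, and read it from left to right: `COC[C:1](=[O:5])[SiH3:3]>>COC[C:1][O:5][SiH3:3]`. What sits on the reacting atoms? Start on the left. C1 is a carbonyl carbon, double-bonded to O5, and it carries two other groups. One is the silyl group, which is Si3 with its three hydrogens. The other is a methoxymethyl group: a methylene attached directly to C1, and on that methylene an ether oxygen that bears a methyl. What stands next to the reacting atoms, then? On the carbon side, that methylene, with the ether oxygen one atom beyond it. O5 has C1 as its one neighbour. Si3 has C1 as its one neighbour apart from its hydrogens. The drawing shows no formal charge on any atom, and no ring.

The step drawn here, read from left to right, is a 1,2-shift of silicon from carbon to oxygen in an acylsilane.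

Now, what changes between the two sides? Take the bonds one at a time. Si3-O5 forms. Si3-C1 breaks. C1-O5 drops to a single bond. You can count that up: one bond forms, one bond breaks, and one changes its order. And what do you see on the right? O5 stands between C1 and Si3, joined to each by a single bond. The silyl group has kept its three hydrogens. C1 is drawn with two neighbours, the methylene and O5, and with two bonds in all. The methoxymethyl group is drawn the same on both sides, with its methylene on C1 and its methyl on the ether oxygen. Is anything added or lost? One molecule goes in, one molecule comes out, and the atoms are the same on both sides. All of the change sits at C1, O5 and Si3.

A path runs from the saddle point down to each of these two structures. So here is your question for the rest of this case: how far along that path does the saddle point lie, and where does this step stand among the steps of its class?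

At B3LYP-D3(BJ)/def2-SVP in the gas phase: electronic energies, counted from the minimum at the reactant end of the path; a bond's progress is the share made of its change in Wiberg bond order between the path's two ends. The step has a barrier of 39.2 kcal/mol and a reaction energy of +35.6 kcal/mol. At the saddle point Si3-O5 measures 1.83 Å (bond order 0.44) and Si3-C1 measures 2.05 Å (bond order 0.49). The 50 steps of its class, computed alike, have a median of 56% for how far the two forming and breaking bonds have come at the saddle point, and eight of ten lie between 50% and 62%; here it is 54% on the mean: this step lies inside that span. Of these steps the half with a reaction energy of +32.5 kcal/mol or under has its saddle points at a median of 51%, the other half at 58%: in this class the bonds have come less far at the saddle points of the less uphill steps; this step is of the more uphill half. The 154 classes computed alike, cut in three by their median reaction energies: in the most downhill third (-108.0 kcal/mol to -35.0 kcal/mol) the classes' saddle points lie at a median of 26%, in the middle third at 39%, in the third at the uphill end (-10.0 kcal/mol to +38.3 kcal/mol) at 51%; this step's class, at +32.5 kcal/mol, is of the last third; for related steps textbooks know this direction, the more downhill the earlier the saddle point, as the Hammond postulate. On a next step of this step's class allow for 6 points to either side of the class's median: eight of ten or more of its steps lie within that; less far the less uphill that next step is. On the same geometries the more reliable ωB97M-V/def2-TZVP gives this step a barrier of 31.6 kcal/mol and a reaction energy of +28.4 kcal/mol. At ωB97M-V/def2-TZVP the median reaction energy for this step's class would be about +26 kcal/mol in place of +32.5 kcal/mol.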